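`CC(C)(C)O[C:5]1=[C:3](Cl)[CH2:4][S:9](=O)(=O)[CH2:6]1`

One position varies in this series: the group on C5. Seven groups are tried there: tert-butoxy, difluoromethyl, ethyl, cyanomethyl, tert-butyl, trimethylsilyl and formyl. What has to be known before anything can be said about them? To begin with, what stays the same.

Every reactant is a ring of five atoms. Going round it, the atoms are C3, C4, S9, C6 and C5, with a double bond between C3 and C5 and a chlorine on C3 in all seven. S9 carries two oxygens. For the tert-butoxy member the whole change is `CC(C)(C)O[C:5]1=[C:3](Cl)[CH2:4][S:9](=O)(=O)[CH2:6]1>>CC(C)(C)O[C:5]([C:3](Cl)=[CH2:4])=[CH2:6].O=[S:9]=O`. Two bonds break, C4-S9 and C6-S9. C4-C3 rises to a double bond, C5-C6 rises to a double bond, and C3-C5 drops to a single bond. The sulfur leaves with its two oxygens as `O=S=O`, and the four carbons stay behind as an open chain, in this member `C=C(Cl)C(=C)OC(C)(C)C`.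

Where does the varied group sit relative to all this? C5 is bonded directly to C6, whereas C3 stands between C5 and C4. So the two bonds that break are unlike as drawn: one has the varied group on the neighbouring ring carbon of its carbon end, and the other has the chlorine-bearing carbon there.

The seven groups can be sorted by the atom that joins them to C5. Oxygen does this in the tert-butoxy member, `CC(C)(C)OC1=C(Cl)CS(=O)(=O)C1`, and silicon in the trimethylsilyl member, `C[Si](C)(C)C1=C(Cl)CS(=O)(=O)C1`. Carbon does it in the other five, and that carbon differs among them. In the formyl member, `O=CC1=C(Cl)CS(=O)(=O)C1`, it is double-bonded to oxygen. In the ethyl member, `CCC1=C(Cl)CS(=O)(=O)C1`, and the cyanomethyl member, `N#CCC1=C(Cl)CS(=O)(=O)C1`, it is a methylene, carrying a methyl group in one and a cyano group in the other. In the difluoromethyl member, `O=S1(=O)CC(Cl)=C(C(F)F)C1`, it carries two fluorines, and in the tert-butyl member, `CC(C)(C)C1=C(Cl)CS(=O)(=O)C1`, three methyl groups.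

How high is the barrier in each, and do these sets stand apart? Any comparison needs one convention, and here it is this: unless something else is named, an energy here is an electronic energy at ωB97M-V/def2-TZVP on geometries from B3LYP-D3(BJ)/def2-SVP in the gas phase, and a barrier is counted from the minimum at the reactant end of the path.

Start with two groups joined through different atoms, oxygen and carbon. In the calculation, the barrier in electronic energy above the minimum at the reactant end of the path at ωB97M-V/def2-TZVP//B3LYP-D3(BJ)/def2-SVP in the gas phase for the tert-butoxy member, 35.0 kcal/mol, and that for the difluoromethyl member, 35.2 kcal/mol, are about the same. Now take the two groups that each put a methylene on C5. For this pair, the barrier in electronic energy above the minimum at the reactant end of the path at ωB97M-V/def2-TZVP//B3LYP-D3(BJ)/def2-SVP in the gas phase for the cyanomethyl member, 34.0 kcal/mol, is lower than that for the ethyl member, 35.3 kcal/mol. The silicon-bound group and the formyl group make the next pair, and computed side by side, the barrier in electronic energy above the minimum at the reactant end of the path at ωB97M-V/def2-TZVP//B3LYP-D3(BJ)/def2-SVP in the gas phase for the trimethylsilyl member, 34.9 kcal/mol, and that for the formyl member, 35.5 kcal/mol, are about the same. The tert-butyl group is the one still to come. The highest barrier in electronic energy above the minimum at the reactant end of the path at ωB97M-V/def2-TZVP//B3LYP-D3(BJ)/def2-SVP in the gas phase in the series is 36.9 kcal/mol, for the tert-butyl member. The seven members span a range of 2.9 kcal/mol between the lowest and the highest value of the barrier in electronic energy above the minimum at the reactant end of the path at ωB97M-V/def2-TZVP//B3LYP-D3(BJ)/def2-SVP in the gas phase in the series.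

A barrier is one number. It gives the height of the saddle point and leaves open what the bonds are doing there. That has to be asked separately, and the measures need defining: the bond orders are of Wiberg's kind, in the IAO basis and the charges are IAO charges, at B3LYP-D3(BJ)/def2-SVP.

Where does the saddle point stand along the path as a whole? The transition state is central in all seven members. That still says nothing about each bond on its own. How long is C4-S9 at that point? In the optimised structures, in rising order of the length of C4-S9 at the transition state: the difluoromethyl member, 2.22 Å, and the tert-butyl member, 2.22 Å, and the cyanomethyl member, 2.23 Å, and the ethyl member, 2.23 Å, and the trimethylsilyl member, 2.23 Å, about the same; the formyl member, 2.34 Å; the tert-butoxy member, 2.41 Å. And how much of its bond order has it given up? In rising order of the share of its change in bond order that C4-S9 has made at the transition state: the tert-butyl member, 47%, and the difluoromethyl member, 48%, and the trimethylsilyl member, 48%, and the cyanomethyl member, 49%, and the ethyl member, 50%, about the same; the formyl member, 58%, and the tert-butoxy member, 59%, about the same.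

One bond alone cannot show how evenly the two break, and C6-S9 has to be set beside it, member by member. Take the tert-butoxy member, with oxygen on C5. At the transition state of the tert-butoxy member, C4-S9 is further along than C6-S9, and C4-S9 at the transition state of the tert-butoxy member, 2.41 Å, is longer than C6-S9, 2.07 Å. In bond order, C6-S9 stands at 35% of its change in bond order at the transition state of the tert-butoxy member.

Next comes the formyl member, with its doubly bonded oxygen on the attached carbon. At the transition state of the formyl member, C4-S9 and C6-S9 are about equally far along, and C4-S9 at the transition state of the formyl member, 2.34 Å, and C6-S9, 2.37 Å, are about the same. In bond order, C6-S9 stands at 58% of its change in bond order at the transition state of the formyl member.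

What of the group that carries three methyl groups? C6-S9 is further along than C4-S9 at the transition state of the tert-butyl member, and C4-S9 at the transition state of the tert-butyl member, 2.22 Å, is shorter than C6-S9, 2.42 Å. In bond order, C6-S9 stands at 65% of its change in bond order at the transition state of the tert-butyl member.

Four members still lack their second distance. The optimised structures have a C6-S9 distance of 2.40 Å at the transition state of the trimethylsilyl member and a C6-S9 distance of 2.38 Å at the transition state of the cyanomethyl member. They also have a C6-S9 distance of 2.41 Å at the transition state of the ethyl member and a C6-S9 distance of 2.41 Å at the transition state of the difluoromethyl member.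

Another quantity remains: the charge on the atom that bears the varied group, taken at the reactant end of the path. The group changes that atom's immediate surroundings directly, and a sceptic wants its values on view. In rising order of the charge on C5 at the reactant end of the path: the trimethylsilyl member, -0.29 e; the formyl member, -0.07 e, and the difluoromethyl member, -0.05 e, about the same; the tert-butyl member, -0.01 e, and the cyanomethyl member, 0.00 e, and the ethyl member, 0.00 e, about the same; the tert-butoxy member, 0.19 e. Does the order of these charges run with the barriers? Across the series the barrier in electronic energy above the minimum at the reactant end of the path at ωB97M-V/def2-TZVP//B3LYP-D3(BJ)/def2-SVP in the gas phase shows no usable straight-line relation with the charge on C5 at the reactant end of the path.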